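Start with what you can read off the drawing: `C1CC1/[CH:2]=[CH:8]/[CH:4]=[CH2:1].CC(=O)OC[CH:5]=[O:9]>>CC(=O)OC[C@@H:5]1[CH2:1][CH:4]=[CH:8][C@@H:2](C2CC2)[O:9]1`. A cyclopropyl ring sits on C2, at one end of the diene chain, and the other end, C1, is a plain methylene. Between them stand C8 and C4, each with one hydrogen. In the second molecule, C5 is an aldehyde carbon: it carries the acetoxymethyl group and a double bond to O9. Which bonds must change? C1-C5 forms and C2-O9 forms, so a six-membered ring closes in the product, with O9 in it. C4-C8 rises to a double bond, while C1-C4, C8-C2 and C5-O9 each drop to a single bond.

As drawn, from left to right, this step is a hetero-Diels-Alder reaction of a diene with a heterodienophile.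

The saddle point and the minima on both sides were optimised at B3LYP-D3(BJ)/def2-SVP, and every other level you meet here is a single point on those geometries. The transition state is exo, and its reacting atoms form a ring of six atoms. Now two questions are open. How high is the barrier, and how far does that number differ from level to level?

Here the level is B3LYP-D3(BJ)/def2-SVP in the gas phase, energies are told in electronic energy and a barrier is measured from the separated molecules, save where something else is named. On these terms the calculation gives a barrier of 14.0 kcal/mol at B3LYP-D3(BJ)/def2-SVP in the gas phase, in electronic energy, above the separated molecules. And the step as a whole? It comes to a -28.4 kcal/mol reaction energy at B3LYP-D3(BJ)/def2-SVP in the gas phase, in electronic energy, between the separate, relaxed molecules of the two sides.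

Now keep the structures and change the level. First swap the basis set alone, and you have a barrier of 13.4 kcal/mol at B3LYP-D3(BJ)/6-31G(d)//B3LYP-D3(BJ)/def2-SVP in the gas phase, in electronic energy, above the separated molecules. Set against B3LYP-D3(BJ)/def2-SVP, B3LYP-D3(BJ)/6-31G(d)//B3LYP-D3(BJ)/def2-SVP moves the barrier, counted from the separated molecules, by 0.6 kcal/mol: the two values count as about the same; both barriers are in electronic energy in the gas phase. For the whole step you find a -28.2 kcal/mol reaction energy at B3LYP-D3(BJ)/6-31G(d)//B3LYP-D3(BJ)/def2-SVP in the gas phase, in electronic energy, between the separate, relaxed molecules of the two sides.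

What happens if you keep that basis set and leave the dispersion term out? Here you find a barrier of 23.9 kcal/mol at B3LYP/6-31G(d)//B3LYP-D3(BJ)/def2-SVP in the gas phase, in electronic energy, above the separated molecules. Set against B3LYP-D3(BJ)/def2-SVP, B3LYP/6-31G(d)//B3LYP-D3(BJ)/def2-SVP raises the barrier, counted from the separated molecules, by 9.9 kcal/mol; both barriers are in electronic energy in the gas phase. The whole step comes to a -19.3 kcal/mol reaction energy at B3LYP/6-31G(d)//B3LYP-D3(BJ)/def2-SVP in the gas phase, in electronic energy, between the separate, relaxed molecules of the two sides.

Two further levels remain, and each changes functional and basis set at once. Take the first of them, which brings a barrier of 20.1 kcal/mol at ωB97X-D/6-311+G(d,p)//B3LYP-D3(BJ)/def2-SVP in the gas phase, in electronic energy, above the separated molecules. Set against B3LYP-D3(BJ)/def2-SVP, ωB97X-D/6-311+G(d,p)//B3LYP-D3(BJ)/def2-SVP raises the barrier, counted from the separated molecules, by 6.1 kcal/mol; both barriers are in electronic energy in the gas phase. Beside that barrier stands a -28.2 kcal/mol reaction energy at ωB97X-D/6-311+G(d,p)//B3LYP-D3(BJ)/def2-SVP in the gas phase, in electronic energy, between the separate, relaxed molecules of the two sides.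

And the last level? There you have a barrier of 21.1 kcal/mol at ωB97M-V/def2-TZVP//B3LYP-D3(BJ)/def2-SVP in the gas phase, in electronic energy, above the separated molecules. Set against B3LYP-D3(BJ)/def2-SVP, ωB97M-V/def2-TZVP//B3LYP-D3(BJ)/def2-SVP raises the barrier, counted from the separated molecules, by 7.1 kcal/mol; both barriers are in electronic energy in the gas phase. Beside it stands a -28.7 kcal/mol reaction energy at ωB97M-V/def2-TZVP//B3LYP-D3(BJ)/def2-SVP in the gas phase, in electronic energy, between the separate, relaxed molecules of the two sides.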